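Let us start with what is on the board. The diene is `CC(=O)O/[CH:6]=[CH:4]/[CH:8]=[CH2:7]` and the alkyne is `C[C:2]#[C:1]C#N`. The two ends of the diene are C6 and C7. C6 carries the acetoxy group through its oxygen, along with one hydrogen, and C7 is a plain methylene end. Between them stand C4 and C8, each with one hydrogen. On the alkyne, C1 carries the cyano group and C2 carries a methyl group. So neither partner looks the same from its two ends, and two pairings are open to us.

We can join C7 to C2 and C6 to C1, and that is the ortho path: `CC(=O)O/[CH:6]=[CH:4]/[CH:8]=[CH2:7].C[C:2]#[C:1]C#N>>CC(=O)O[C@H:6]1[CH:4]=[CH:8][CH2:7][C:2](C)=[C:1]1C#N`. Or we can join C7 to C1 and C6 to C2, and that is the meta path: `CC(=O)O/[CH:6]=[CH:4]/[CH:8]=[CH2:7].C[C:2]#[C:1]C#N>>CC(=O)O[C@@H:6]1[CH:4]=[CH:8][CH2:7][C:1](C#N)=[C:2]1C`. Each path forms two new bonds, and each product holds a ring of six atoms. On either path C8-C4 rises to a double bond, while C7-C8 and C4-C6 drop to single bonds. The triple bond of the alkyne is drawn as a double bond in the ring. The ortho product has the acetoxy-bearing carbon next to the cyano-bearing carbon, and the meta product has it next to the methyl-bearing carbon.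

What would one expect from the structures alone? The forecaster reasoned that the acetoxy oxygen would push electron density into the diene and enlarge the frontier coefficient at C7. The forecaster reasoned that the cyano group would make C2 the alkyne carbon with the largest coefficient. The forecaster expected that C7 would pair with C2 and that C6 would close onto C1. The forecaster argued that on the meta path C6 and C2 would have to meet as two substituted carbons. The forecaster expected that the ortho barrier would lie below the meta barrier, and it judged that the gap would be real but not large.

Here the level is ωB97M-V/def2-TZVP//B3LYP-D3(BJ)/def2-SVP in the gas phase, energies are told in electronic energy and a barrier is measured from the separated molecules, save where something else is named. The blind forecast that the ortho path would have the lower barrier holds: the barrier in electronic energy above the separated molecules at ωB97M-V/def2-TZVP//B3LYP-D3(BJ)/def2-SVP in the gas phase on the ortho path, 19.0 kcal/mol, is lower than that on the meta path, 21.2 kcal/mol. On the size of the gap, the blind forecast of 2.0 kcal/mol for the gap by which the ortho path would lie below the other, both barriers taken in electronic energy above the separated molecules at ωB97M-V/def2-TZVP//B3LYP-D3(BJ)/def2-SVP in the gas phase, came out 0.2 kcal/mol too small, which counts as a hit.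

With both barriers on the board, let us walk each path to its transition state. In each one the reacting atoms form a ring of six atoms. The bond orders are of Wiberg's kind, in the IAO basis and the charges are IAO charges, at B3LYP-D3(BJ)/def2-SVP. We begin with the ortho path, where C7-C2 and C6-C1 are the bonds to watch. The two forming bonds have made 28% of their change in bond order on average at the ortho transition state, and at the ortho transition state, C7-C2 is further along than C6-C1. Now the meta path, where C7-C1 and C6-C2 take their place. The two forming bonds have made 28% of their change in bond order on average at the meta transition state, and C6-C2 and C7-C1 are about equally far along at the meta transition state. Where does that put each saddle point along its path? The transition state is early in both paths.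

Let us now set the two paths side by side. The ortho path is favoured over the meta path, of the paths computed, and the barrier in electronic energy above the separated molecules at ωB97M-V/def2-TZVP//B3LYP-D3(BJ)/def2-SVP in the gas phase of the meta path lies 2.2 kcal/mol above that of the ortho path.

What sets the two transition states apart? We take the balance between the forming bonds, then the charges on the reacting carbons. The synchronicity at the ortho transition state, 0.63, is smaller than that at the meta transition state, 0.99. Now the two ends of the diene. The charge on C7 at the ortho transition state, -0.27 e, is more negative than that at the meta transition state, -0.24 e, and the charge on C6 at the meta transition state, 0.06 e, is more negative than that at the ortho transition state, 0.10 e. On the alkyne carbons, the calculation shows C2 with a charge of 0.04 e at the ortho transition state and C1 with a charge of -0.14 e. The same two carbons appear as C2 with a charge of 0.02 e at the meta transition state and C1 with a charge of -0.11 e.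

We turn from the saddle points to the two products. The reaction energy in electronic energy between the separate, relaxed molecules of the two sides at ωB97M-V/def2-TZVP//B3LYP-D3(BJ)/def2-SVP in the gas phase on the ortho path, -63.5 kcal/mol, and that on the meta path, -63.1 kcal/mol, are about the same. One more comparison remains on the board, with the level used for the geometries: the barrier in electronic energy above the separated molecules at B3LYP-D3(BJ)/def2-SVP in the gas phase on the meta path, 15.9 kcal/mol, is higher than that on the ortho path, 12.0 kcal/mol.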